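`C[C@H:2]1[CH:6]=[C:7](c2ccncc2)[O:1]1>>C/[CH:2]=[CH:6]/[C:7](c1ccncc1)=[O:1]`

`C[Si](C)(C)C[C:7]1=[CH:6][C@H:2](C)[O:1]1>>C[Si](C)(C)C[C:7](/[CH:6]=[CH:2]/C)=[O:1]`

The two reactions shown share their class: either one, taken from left to right as drawn, is a four-electron ring opening of a 2H-oxete.

The single change between the two structures is the group on C7: a 4-pyridyl ring in the 4-pyridyl member, a (trimethylsilyl)methyl group in the (trimethylsilyl)methyl member. Each left-hand side is a four-membered ring of one oxygen and three carbons. In both members that ring runs from O1 through C2 and C6 to C7 and back to O1, with a double bond between C7 and C6, and C2 is a stereocentre. Each right-hand side is an open-chain ketone. In both reactions, O1-C2 breaks, so the ring is gone; O1-C7 rises to a double bond, the carbonyl of the ketone; C7-C6 drops to a single bond; C6-C2 rises to a double bond, drawn trans, and C2 is a stereocentre no more. The changed group stands on C7 on both sides, bonded directly to an atom whose bonds change: through a ring carbon in the 4-pyridyl member, through a methylene carbon in the (trimethylsilyl)methyl member. In the (trimethylsilyl)methyl member the silicon stands on that methylene carbon; in the 4-pyridyl member the ring nitrogen stands opposite the carbon bonded to C7.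

The reaction energies compared are electronic ones, for the gas phase; both reaction energies are defined alike: the difference between the reactant and the product, each at its lowest located minimum, with the left-hand side subtracted; reaction energies are ranked with their signs, the more negative being the lower, and not ranked at 1.0 kcal/mol or less apart; the structures of reactants and products were optimised once, at B3LYP-D3(BJ)/def2-SVP, and both levels use them. The 4-pyridyl member has a reaction energy of -21.3 kcal/mol at M06-2X/def2-TZVP, the (trimethylsilyl)methyl member one of -24.9 kcal/mol: a difference of 3.6 kcal/mol, and the (trimethylsilyl)methyl member lies lower. At ωB97M-V/def2-TZVP the 4-pyridyl member shows a reaction energy of -22.0 kcal/mol, the (trimethylsilyl)methyl member one of -24.9 kcal/mol; the two differ by 2.9 kcal/mol, with the (trimethylsilyl)methyl member the lower. The difference, the (trimethylsilyl)methyl member's reaction energy less the 4-pyridyl member's, is itself a reaction energy: that of a formal exchange, the (trimethylsilyl)methyl member's reaction run forwards and the 4-pyridyl member's run backwards. The step from M06-2X/def2-TZVP to ωB97M-V/def2-TZVP changes the reaction energy of the 4-pyridyl member by -0.7 kcal/mol and that of the (trimethylsilyl)methyl member by 0.0 kcal/mol; the difference reads -3.6 kcal/mol at M06-2X/def2-TZVP and -2.9 kcal/mol at ωB97M-V/def2-TZVP and so changes by 0.7 kcal/mol. Within the class (368 counted pairs from 264 reactions), this change of level shifts a reaction energy by 0.3 kcal/mol and the difference within a pair by 0.4 kcal/mol, median sizes; in eight pairs out of ten the difference changes by at most 0.8 kcal/mol; for the 296 pairs that can be ranked at M06-2X/def2-TZVP, the ranking at ωB97M-V/def2-TZVP is the same in 280, reversed in none and too close to call in 16; that count includes this pair. For one more pair from the class, the difference at M06-2X/def2-TZVP serves as the estimate at ωB97M-V/def2-TZVP, to within 0.8 kcal/mol eight times out of ten; the ranking is kept in 280 of 296 ranked pairs; in this class one reaction energy alone shifts no more than a difference changes: 0.3 kcal/mol against 0.4 kcal/mol in the median; the counts compare one setting with the other and give no verdict on either level. The rule, applied to this pair, misses by 0.7 kcal/mol, within the 0.8 kcal/mol allowed; at M06-2X/def2-TZVP as at ωB97M-V/def2-TZVP, the lower reaction energy belongs to the (trimethylsilyl)methyl member.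

How often such an estimate holds was counted on some computed cases of the class; for further cases it may hold less often.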